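Question: which bonds change in the step `C[C:4]1=[CH:7][CH:2]=[C:10](C2OCCO2)[CH2:9][S:6](=O)(=O)[CH2:8]1>>C[C:4](/[CH:7]=[CH:2]\[C:10](C1OCCO1)=[CH2:9])=[CH2:8].O=[S:6]=O`, and what stands on each of its two sides?

S6 carries two oxygens, each drawn with a double bond, and is bonded to the methylene carbons C8 and C9. Next to C8 stands C4, which bears a methyl group; next to C9 stands C10, which bears a dioxolane substituent through the carbon between its two oxygens. The step drawn here, read from left to right, is a cheletropic loss of sulfur dioxide from a 2,7-dihydrothiepine 1,1-dioxide to a hexa-1,3,5-triene whose middle double bond is cis along the chain.

The left side is the single molecule `C[C:4]1=[CH:7][CH:2]=[C:10](C2OCCO2)[CH2:9][S:6](=O)(=O)[CH2:8]1`, a ring of seven members: six carbons and one sulfur. Its dioxolane substituent is a second ring, of five members, with three carbons and two oxygens. The right side holds two molecules: the open-chain triene `C[C:4](/[CH:7]=[CH:2]\[C:10](C1OCCO1)=[CH2:9])=[CH2:8]` and sulfur dioxide `O=[S:6]=O`, whose sulfur is S6.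

Two bonds break, C9-S6 and C8-S6. The carbon chain that remains runs from C8 through C4, C7, C2 and C10 to C9, and its two ends carry no bond to each other. C4-C8 rises to a double bond at one end of that chain, C9-C10 rises to a double bond at the other, and C2-C7 rises to a double bond at its centre. C7-C4 and C10-C2, the two double bonds of the ring, each drop to a single bond. No new bond joins two atoms that were apart on the left side.

The class is one in which one molecule becomes two; energies, geometries and harmonic frequencies alike come from B3LYP-D3(BJ)/def2-SVP, gas phase; a reaction energy here is the product side's energy less the reactant side's, taken between the separate, relaxed molecules of the two sides; each species counts as an ideal gas at 1 atm, 298.15 K. This step's reaction energy: 22.7 kcal/mol in electronic energy, 4.4 kcal/mol in free energy; the correction is -18.3 kcal/mol. -15.5 kcal/mol is the entropy term by itself: splitting one molecule into two trades vibration for translation and rotation; zero-point energy and thermal enthalpy make up the other -2.8 kcal/mol of the correction. Leaving the class aside and counting all 8,144 computed steps in which one molecule becomes two, none larger than 24 non-hydrogen atoms, -15.1 kcal/mol is the median correction, and from -17.1 kcal/mol to -13.3 kcal/mol lie four in five; for a step whose class is not counted, that gives: electronic reaction energy less 15.1 kcal/mol, margin 2.0 kcal/mol. The margin is too narrow for some kinds of splitting, though, which take off about 18 kcal/mol. The 137 steps counted for this class have their median correction at -18.0 kcal/mol, and four in five of the corrections lie between -18.7 kcal/mol and -17.6 kcal/mol; this step lies inside that range. The class's rule gives a further step's reaction energy in free energy as its electronic reaction energy less 18.0 kcal/mol, give or take 0.7 kcal/mol, that range's farthest reach from its median; neither margin says how accurate a reaction energy is at this level: each measures the spread of the correction. This step by the coarser rule: 7.6 kcal/mol, against 4.4 kcal/mol from the calculation, a gap of 3.2 kcal/mol, outside that rule's margin of 2.0 kcal/mol. By the class's rule the estimate is 22.7 kcal/mol less 18.0 kcal/mol, or 4.7 kcal/mol: a gap of 0.3 kcal/mol to the computed 4.4 kcal/mol, inside that rule's margin of 0.7 kcal/mol; of the two the class's rule lands nearer.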